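In `C[N+:7](C)([O-:8])[C:2]1([CH2:9]C#N)CCC1` the carbon C2 belongs to a four-membered ring and carries the positively charged nitrogen N7, which bears two methyl groups and the negatively charged oxygen O8. Next to C2 sits C9, a methylene carbon that carries the cyano group, and H9 is one of its two hydrogens. The step as drawn is `C[N+:7](C)([O-:8])[C:2]1([CH2:9]C#N)CCC1>>C[N:7](C)[OH:8].N#C[CH:9]=[C:2]1CCC1`. As drawn, from left to right, this step is a Cope elimination. H9-O8 forms, H9-C9 breaks and C2-N7 breaks, while C9-C2 rises to a double bond. N7 leaves with O8 and H9 as `CN(C)O`, and the ring keeps C9 and the cyano group in `N#CC=C1CCC1`.

The forecaster reasoned that the cyano group on C9 should acidify H9. One would expect the negative charge building on C9 to spread into the nitrile. The forecaster thought that losing the nitrogen group should ease matters at the fully substituted carbon C2. It reasoned that a double bond on a four-membered ring should cost something at C2. The forecaster concluded that the barrier should be somewhat lower than for a plain alkyl amine oxide. For the reaction energy, the forecaster expected a step that releases energy. The forecaster reasoned that ending the charge separation between N7 and O8 should help, and that the new H9-O8 bond and conjugation of the alkene with the cyano group should help too. It thought that the double bond on the ring and the lost C2-N7 bond would limit the gain.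

How high is the climb, then? What follows is electronic energy at ωB97M-V/def2-TZVP on geometries from B3LYP-D3(BJ)/def2-SVP in the gas phase, with each barrier counted from the minimum at the reactant end of the path, wherever nothing else is named. The calculation places the saddle point at a barrier of 15.0 kcal/mol at ωB97M-V/def2-TZVP//B3LYP-D3(BJ)/def2-SVP in the gas phase, in electronic energy, above the minimum at the reactant end of the path. The blind forecast of 24.0 kcal/mol for the barrier in electronic energy above the minimum at the reactant end of the path at ωB97M-V/def2-TZVP//B3LYP-D3(BJ)/def2-SVP in the gas phase came out 9.0 kcal/mol too high.

Zero-point energy comes in next, giving a barrier of 12.2 kcal/mol at ωB97M-V/def2-TZVP//B3LYP-D3(BJ)/def2-SVP in the gas phase, in electronic energy with zero-point energy, above the minimum at the reactant end of the path. Enthalpy is the next kind along, with a barrier of 12.0 kcal/mol at ωB97M-V/def2-TZVP//B3LYP-D3(BJ)/def2-SVP in the gas phase, in enthalpy, above the minimum at the reactant end of the path. The step to free energy brings a barrier of 12.5 kcal/mol at ωB97M-V/def2-TZVP//B3LYP-D3(BJ)/def2-SVP in the gas phase, in free energy (harmonic, 1 atm), above the minimum at the reactant end of the path. The standard state is the reference concentration to which a free energy refers, given as a pressure for a gas and as a molarity for a dissolved species. On the molar standard state, the same saddle point stands at a barrier of 12.5 kcal/mol at ωB97M-V/def2-TZVP//B3LYP-D3(BJ)/def2-SVP in the gas phase, in free energy (harmonic, 1 M), above the minimum at the reactant end of the path. With the low modes treated separately, the calculation arrives at a barrier of 12.3 kcal/mol at ωB97M-V/def2-TZVP//B3LYP-D3(BJ)/def2-SVP in the gas phase, in free energy (low modes after Grimme, 1 atm), above the minimum at the reactant end of the path, and its molar counterpart is a barrier of 12.3 kcal/mol at ωB97M-V/def2-TZVP//B3LYP-D3(BJ)/def2-SVP in the gas phase, in free energy (low modes after Grimme, 1 M), above the minimum at the reactant end of the path.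

That leaves where the step ends. The geometry calculation finds a reaction energy of -6.1 kcal/mol at B3LYP-D3(BJ)/def2-SVP in the gas phase, in electronic energy, between the minima at the two ends of the path. The final energies give a reaction energy of -1.4 kcal/mol at ωB97M-V/def2-TZVP//B3LYP-D3(BJ)/def2-SVP in the gas phase, in electronic energy, between the minima at the two ends of the path. The blind forecast of -8.0 kcal/mol for the reaction energy in electronic energy between the minima at the two ends of the path at ωB97M-V/def2-TZVP//B3LYP-D3(BJ)/def2-SVP in the gas phase came out 6.6 kcal/mol too low.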